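The question is how high the barrier of `Cc1cc[c:6]([O:7]/[CH:3]=[N:1]/c2ccccc2)cc1>>Cc1cc[c:6]([N:1](c2ccccc2)[CH:3]=[O:7])cc1` stands and what its transition state looks like.

On seeing the two structures the forecaster thought of a shift inside one molecule, with an aryl group passing from oxygen to nitrogen.

The drawing can be read atom by atom. C6 is the ring carbon bonded to O7, and the methyl group stands para to it on the same ring. O7 is bonded to C3, C3 carries one hydrogen and a double bond to N1, and N1 carries the unsubstituted phenyl ring. On the right-hand side N1 holds both rings and C3, while C3 has a double bond to O7. So C6-N1 forms, C6-O7 breaks, O7-C3 rises to a double bond and C3-N1 drops to a single bond. The methyl group and the phenyl ring stay where they are drawn on their own rings.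

As drawn, from left to right, this step is a Chapman rearrangement.

The forecaster pictured an attack of N1 on C6 that would break C6-O7 in the same event. C6 was thought to pass through a partly tetrahedral geometry with its ring briefly disturbed. Two features were expected to weigh on the barrier. The forecaster reasoned that N1 and O7 would have to sit on the same side of C6 at a narrow angle. That arrangement should limit orbital overlap. The forecaster argued that the methyl group would push electron density into the ring and make C6 a poorer acceptor for the nitrogen lone pair. The phenyl group on N1 should delocalise that lone pair and leave only a moderate nucleophile. The forecaster inferred one figure for the free energy of activation from these features. The forecaster reasoned that bond formation and bond cleavage would be coupled through C6. It expected a nearly synchronous transition state, with C6-N1 and C6-O7 stretched to one shared length. That state was thought to lie centrally between reactant and product.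

Now to the calculation, beginning with the motion that carries the shift. The calculation locates a saddle point with a single imaginary frequency of 614i cm-1. Along the path the bonds change in one stage.

The bond that must break is the natural place to begin with the lengths. For C6-O7 the calculation has a C6-O7 distance of 1.39 Å at the reactant end of the path. Stretched along the path, the bond shows a C6-O7 distance of 1.82 Å at the transition state; the forecast of 1.95 Å for C6-O7 came out 0.13 Å too long, which counts as a hit.

The incoming nitrogen is the next point of interest. C6-N1 comes in with a C6-N1 distance of 1.93 Å; the forecast of 1.95 Å for C6-N1 came out 0.02 Å too long, which counts as a hit. The same bond shows a C6-N1 distance of 1.43 Å at the product end of the path.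

Next comes the bonding itself: by bond order is meant the Wiberg bond order in the IAO basis, by charge the IAO charge, at B3LYP-D3(BJ)/def2-SVP. C6 holds its two partners with C6-N1 with a bond order of 0.46 at the transition state and C6-O7 with a bond order of 0.49. The chain between O7 and N1 carries O7-C3 with a bond order of 1.37 and C3-N1 with a bond order of 1.52. The motion at the saddle point divides as follows in the calculation: of the stretching of the two forming and breaking bonds in the imaginary mode, C6-N1 makes up 37%, and of the stretching of the two forming and breaking bonds in the imaginary mode, C6-O7 makes up 63%. C6-N1 has made 45% of its change in bond order at the transition state, and C6-O7 has made 50% of its change in bond order. The two forming and breaking bonds have made 48% of their change in bond order on average. The blind forecast that the transition state would be central holds: the saddle point is central.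

Charges come next, atom by atom along the migrating link. On O7 the calculation pairs a charge of -0.28 e on O7 at the reactant end of the path with a charge of -0.39 e on O7 at the transition state. N1 has a charge of -0.32 e on N1 at the reactant end of the path beside a charge of -0.24 e on N1 at the transition state. The ring carbon C6 shows a charge of 0.18 e on C6 at the reactant end of the path beside a charge of 0.22 e on C6 at the transition state.

That leaves the energy, the other half of the question. Barriers are counted from the minimum at the reactant end of the path; unless something else is named they are given in free energy (harmonic, 1 atm), in the gas phase, at ωB97M-V/def2-TZVP//B3LYP-D3(BJ)/def2-SVP. Over the whole step the calculation has a -16.9 kcal/mol reaction energy in free energy (harmonic, 1 atm) between the minima at the two ends of the path at ωB97M-V/def2-TZVP//B3LYP-D3(BJ)/def2-SVP in the gas phase. Now the barrier. Going from the gas phase to the SMD (solvation model based on density) continuum model of toluene at B3LYP-D3(BJ)/def2-SVP, in electronic energy, lowers the barrier, counted from the reactant at its lowest located minimum, by 1.2 kcal/mol. Going from the gas phase to the SMD (solvation model based on density) continuum model of acetonitrile at B3LYP-D3(BJ)/def2-SVP, in electronic energy, lowers the barrier, counted from the reactant at its lowest located minimum, by 2.3 kcal/mol. The height of the barrier across the methods closes the answer. Keeping the structures of the saddle point and of the minima on both sides as B3LYP-D3(BJ)/def2-SVP gave them, the barrier in free energy (harmonic, 1 atm) above the minimum at the reactant end of the path in the gas phase is 43.5 kcal/mol at B3LYP-D3(BJ)/def2-SVP, 44.1 kcal/mol at B3LYP/6-31G(d), 47.6 kcal/mol at M06-2X/def2-TZVP, 42.1 kcal/mol at PBE0-D3(BJ)/def2-TZVP and 44.1 kcal/mol at ωB97M-V/def2-TZVP. The blind forecast of 42.0 kcal/mol for the barrier in free energy (harmonic, 1 atm) above the minimum at the reactant end of the path at ωB97M-V/def2-TZVP//B3LYP-D3(BJ)/def2-SVP in the gas phase came out 2.1 kcal/mol too low.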